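`O=[S@:5](c1ccncc1)[O:9][CH2:2][C:7]#[CH:8]`

Notes on one rearrangement, for later use. Start at the sulfur, S5: it carries a pyridine ring, a doubly bonded oxygen and the single-bonded O9. O9 leads on to the methylene carbon C2, C2 is attached to the alkyne carbon C7, and C7 is triple-bonded to the terminal carbon C8, which carries one hydrogen. Along this chain, three atoms separate the sulfur from the terminal alkyne carbon.

The reaction as drawn: `O=[S@:5](c1ccncc1)[O:9][CH2:2][C:7]#[CH:8]>>O=[S@@:5](c1ccncc1)([CH:8]=[C:7]=[CH2:2])=[O:9]`

Reading across the arrow, C8-S5 forms and C2-O9 breaks. C7-C2 rises to a double bond, and so does O9-S5. C8-C7 is drawn triple on the left and double on the right. The step drawn here, read from left to right, is a [2,3] rearrangement of a propargyl sulfinate to an allenyl sulfone. At the transition state the reacting atoms S5, O9, C2, C7 and C8 form a ring of five atoms.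

What is open? How high is the saddle point above the sulfinate? What becomes of that number when the kind of energy changes? What becomes of it when the same geometries go to another level? And where does the step end?

One saddle point can carry several numbers, all of them correct. For these notes, energies are given in electronic energy at ωB97M-V/def2-TZVP//B3LYP-D3(BJ)/def2-SVP in the gas phase, unless something else is named, and a barrier is counted from the reactant at its lowest located minimum. The calculation finds a barrier of 28.2 kcal/mol above the reactant at its lowest located minimum, in electronic energy at ωB97M-V/def2-TZVP//B3LYP-D3(BJ)/def2-SVP in the gas phase, and this is my reference number.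

Now I walk through the kinds of energy in turn. The saddle point carries a barrier of 27.9 kcal/mol above the reactant at its lowest located minimum, in electronic energy with zero-point energy at ωB97M-V/def2-TZVP//B3LYP-D3(BJ)/def2-SVP in the gas phase. Next comes a barrier of 27.0 kcal/mol above the reactant at its lowest located minimum, in enthalpy at ωB97M-V/def2-TZVP//B3LYP-D3(BJ)/def2-SVP in the gas phase. Then comes a barrier of 30.1 kcal/mol above the reactant at its lowest located minimum, in free energy (harmonic, 1 atm) at ωB97M-V/def2-TZVP//B3LYP-D3(BJ)/def2-SVP in the gas phase. The other treatment of the low modes gives a barrier of 29.2 kcal/mol above the reactant at its lowest located minimum, in free energy (low modes after Grimme, 1 atm) at ωB97M-V/def2-TZVP//B3LYP-D3(BJ)/def2-SVP in the gas phase.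

The standard state of a free energy is the reference concentration or pressure at which each dissolved species is taken to be present. Switching the standard state of the harmonic treatment gives a barrier of 30.1 kcal/mol above the reactant at its lowest located minimum, in free energy (harmonic, 1 M) at ωB97M-V/def2-TZVP//B3LYP-D3(BJ)/def2-SVP in the gas phase. Its counterpart with the low-mode treatment is a barrier of 29.2 kcal/mol above the reactant at its lowest located minimum, in free energy (low modes after Grimme, 1 M) at ωB97M-V/def2-TZVP//B3LYP-D3(BJ)/def2-SVP in the gas phase.

Next I keep the geometries and swap the level. Side by side, one set of structures, the saddle point and the minima on both sides as optimised at B3LYP-D3(BJ)/def2-SVP, gives a barrier in electronic energy above the reactant at its lowest located minimum in the gas phase of 32.9 kcal/mol at B3LYP-D3(BJ)/def2-SVP, 32.1 kcal/mol at B3LYP/6-31G(d), 27.4 kcal/mol at ωB97X-D/def2-TZVP and 28.2 kcal/mol at ωB97M-V/def2-TZVP. Taking the comparisons one at a time, in electronic energy in the gas phase, the change from B3LYP-D3(BJ)/def2-SVP to B3LYP/6-31G(d)//B3LYP-D3(BJ)/def2-SVP moves the barrier, counted from the reactant at its lowest located minimum, by 0.8 kcal/mol, which counts as about the same. In the second comparison, in electronic energy in the gas phase, the change from B3LYP-D3(BJ)/def2-SVP to ωB97X-D/def2-TZVP//B3LYP-D3(BJ)/def2-SVP lowers the barrier, counted from the reactant at its lowest located minimum, by 5.5 kcal/mol.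

That leaves the far side of the saddle point, the allenyl sulfone. The path has a reaction energy between the minima at the two ends of the path, in electronic energy at B3LYP-D3(BJ)/def2-SVP in the gas phase that comes to -1.6 kcal/mol. The same path has a reaction energy between the minima at the two ends of the path, in electronic energy at ωB97M-V/def2-TZVP//B3LYP-D3(BJ)/def2-SVP in the gas phase that comes to -13.8 kcal/mol.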